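`C[S@:8](=O)[O:7][CH2:3][C:4](c1cccnc1)=[CH2:6]>>C[S:8](=O)([CH2:6][C:4](c1cccnc1)=[CH2:3])=[O:7]`

`C[Si](C)(C)[C:4](=[CH2:6])[CH2:3][O:7][S@@:8](C)=O>>C[Si](C)(C)[C:4]([CH2:6][S:8](C)(=O)=[O:7])=[CH2:3]`

Each of the two reactions drawn here, read from left to right, is a [2,3] rearrangement of an allyl sulfinate to an allyl sulfone.

The single change between the two structures is the group on C4: a 3-pyridyl ring in the 3-pyridyl member, a trimethylsilyl group in the trimethylsilyl member. Each reactant is a sulfinate ester. S8 carries a methyl group, a doubly bonded oxygen and O7, and O7 is joined to the allylic carbon C3. C3 is bonded to C4, which is double-bonded to the terminal methylene carbon C6. In both reactions, C6-S8 forms and C3-O7 breaks; C4-C3 rises to a double bond, C6-C4 drops to a single bond and O7-S8 rises to a double bond. The varied group sits directly on C4, the middle atom of the allyl unit. C4 is an end of neither the forming nor the breaking bond, and its two neighbours, C3 and C6, are the carbons at which those bonds end. In the 3-pyridyl member, C4 is joined to a carbon of a six-membered ring holding one nitrogen, with one ring carbon between that carbon and the nitrogen. In the trimethylsilyl member, C4 is joined to a silicon bearing three methyl groups. Each product is an allyl sulfone: S8 bears the methyl group, two oxygens and C6, and C3 is now the terminal methylene carbon.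

Which barrier is the lower is said only for gaps over 1.0 kcal/mol; both members' barriers are counted from the reactant at its lowest located minimum; the barriers are given in electronic energy, in the gas phase; the energies at both levels rest on the geometries optimised at B3LYP-D3(BJ)/def2-SVP.

For the 3-pyridyl member the barrier at B3LYP-D3(BJ)/def2-SVP is 35.7 kcal/mol, for the trimethylsilyl member it is 33.7 kcal/mol; the gap is 2.0 kcal/mol, and the lower barrier is the trimethylsilyl member's.

The barriers at ωB97M-V/def2-TZVP are 35.7 kcal/mol for the 3-pyridyl member and 34.6 kcal/mol for the trimethylsilyl member; the trimethylsilyl member's is the lower by 1.1 kcal/mol.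

From B3LYP-D3(BJ)/def2-SVP to ωB97M-V/def2-TZVP the 3-pyridyl member's barrier moves by 0.0 kcal/mol and the trimethylsilyl member's by +0.9 kcal/mol; the gap, the trimethylsilyl member's barrier less the 3-pyridyl member's, goes from -2.0 kcal/mol to -1.1 kcal/mol: a move of 0.9 kcal/mol.

Taking the counted pairs of the class together, 69 pairs of 54 reactions, the same change of level moves a barrier by 1.2 kcal/mol in the median and a pair's gap by 0.5 kcal/mol, sizes without sign; eight of ten gaps move by 0.9 kcal/mol or less; the order that is called at B3LYP-D3(BJ)/def2-SVP, in 43 pairs, stands at ωB97M-V/def2-TZVP in 36, is turned round in none and is too close to call in 7; this pair is among those counted.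

As for a further pair of this class, the gap at ωB97M-V/def2-TZVP is estimated as the gap at B3LYP-D3(BJ)/def2-SVP, plus or minus 0.9 kcal/mol in eight cases of ten; a barrier by itself moves by 1.2 kcal/mol in the median, at least twice as far as a gap (0.5 kcal/mol); none of these numbers says how accurate either level is.

Worked on this pair: a move of 0.9 kcal/mol, within the allowance of 0.9 kcal/mol; the order of the two holds, with the trimethylsilyl member the lower at B3LYP-D3(BJ)/def2-SVP as at ωB97M-V/def2-TZVP.

How often such an estimate holds was counted on some computed cases of the class; for further cases it may hold less often.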